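Question: starting from the drawn structures alone, how high is the barrier for the transfer of two hydrogen atoms from `C[CH2:7][CH3:1]` to `[H]/[N:5]=[CH:2]/OO`, and what does its transition state look like?

On seeing the structures, the forecaster thought of a double hydrogen transfer through a ring of the reacting atoms. The forecaster reasoned that two strong bonds from carbon to hydrogen would have to be weakened at once, and that the new bonds would pay back only a part of that cost. A barrier of the height usual for this class of transfer was therefore expected. The forecaster argued that the hydroperoxy group should make the imine carbon more willing to take up a hydrogen, and that the lone pair on nitrogen should guide the other hydrogen toward it. Both effects were expected to take something off the barrier relative to a plain alkene as the receiving partner. The forecaster judged that the bonds traded on the two sides should leave the energies of the two ends close to each other. A transition state midway along the path was therefore expected, with both hydrogens about midway between their old and new partners. For the hydrogen going to nitrogen, the forecaster reasoned that its new bond should be the shorter of its two partial bonds, since it thought a finished bond from nitrogen to hydrogen to be shorter than one from carbon to hydrogen.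

Now the structures themselves. In the naming used from here on, partner A is `C[CH2:7][CH3:1]`, which bears C1, H1, H7 and C7, and partner B is `[H]/[N:5]=[CH:2]/OO`, which bears C2 and N5. C1-H1 breaks and H1-N5 forms; C7-H7 breaks and H7-C2 forms. C7-C1 rises to a double bond, and C2-N5 drops to a single bond. The atoms C1, H1, N5, C2, H7 and C7 make up the ring of six atoms at the transition state.

The geometry comes next, beginning with the hydrogen that leaves the methyl end. The optimised saddle point has a C1-H1 distance of 1.38 Å at the transition state, against a C1-H1 distance of 1.10 Å at the reactant end of the path. On this breaking bond, the blind forecast of 1.38 Å for C1-H1 at the transition state is exactly the calculated value and counts as a hit. The same hydrogen stands at an H1-N5 distance of 1.30 Å, on its way to an H1-N5 distance of 1.02 Å at the product end of the path. The blind forecast of 1.30 Å for H1-N5 at the transition state is exactly the calculated value and counts as a hit.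

How far have the four bonds come at that point? A word on the measure is needed: the charges are IAO charges and the bond orders are of Wiberg's kind, in the IAO basis, at B3LYP-D3(BJ)/def2-SVP. By that measure, on average the four forming and breaking bonds stand at 53% of their change in bond order at the transition state. As for where the saddle point lies on the path, the blind forecast that the transition state would be central holds: the saddle point is central.

What remains is the height of the climb. The convention for it: unless something else is named, an energy here is an electronic energy at M06-2X/def2-TZVP on geometries from B3LYP-D3(BJ)/def2-SVP in the gas phase, and a barrier is counted from the complex of the two partners. The calculation finds a barrier of 59.4 kcal/mol in electronic energy above the complex of the two partners at M06-2X/def2-TZVP//B3LYP-D3(BJ)/def2-SVP in the gas phase. Set against this number, the blind forecast of 48.0 kcal/mol for the barrier in electronic energy above the complex of the two partners at M06-2X/def2-TZVP//B3LYP-D3(BJ)/def2-SVP in the gas phase lies 11.4 kcal/mol under the calculated value.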